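What changes in `[H]/[O+]=[C-]/C(N)/C(N)=C\C` over the two computed steps that we have for it, and how high does each saddle point stand?

Let us read the first structure as drawn, `[H]/[O+:4]=[C-:6]/[CH:1](N)/[C:9](N)=[CH:3]\C`, this time with labels on the atoms that matter. O4 carries a hydrogen and a formal positive charge. It is drawn with a double bond to C6, which carries the formal negative charge and has just two neighbours, O4 and C1. C1 is a saturated carbon with a hydrogen, an amino group and a bond to C9. C9 has an amino group of its own and a double bond to C3, and C3 holds a methyl group. What does the opening step do to this skeleton? In step 1 C6-C9 forms and C9-C1 breaks. Read off the drawings, the alkenyl group anchored at C9 is bonded to C1 in the reactant and to the neighbouring C6 in the product. C1 and C6 are bonded to each other on both sides. At the saddle point three of the four reacting atoms, C1, C6 and C9, form a ring, and O4 lies outside it.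

How long are the two changing sides of that ring? The optimised saddle point has C9-C1 at 1.80 Å and C6-C9 at 1.85 Å at the saddle point of step 1. How far has each of these bonds come? A word on the measures used from here on: bond orders are Wiberg bond orders in the IAO basis and charges are IAO charges, at B3LYP-D3(BJ)/def2-SVP on the data set's geometries. The calculation finds a bond order of 0.54 for C9-C1 at the saddle point of step 1 and a bond order of 0.50 for C6-C9. Two further bonds are drawn with a different order on the two sides of this step. C6-O4 drops to a single bond, and C6-C1 rises to a double bond. For these two the computed values are a bond order of 1.10 for C6-O4 and a bond order of 1.19 for C6-C1.

That gives `C/C=C(N)\C(O)=C/N`, with labels `C/[CH:3]=[C:9](N)\[C:6]([OH:4])=[CH:1]/N`. The formal charges are gone. O4 is a plain hydroxyl oxygen on C6. C6 has three neighbours: O4, C1 and C9. C1 has kept its amino group and its hydrogen and is double-bonded to C6. C9 has kept its amino group and its double bond to C3. The backbone is an open row of four carbons, C3, C9, C6 and C1, with two double bonds joined by the single bond in the middle. C3 with its methyl group and C1 with its amino group are the two outer carbons of that row. What can a next step do with such a backbone?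

An atom keeps its label through the whole chain. Among like atoms of a molecule, which one carries a label on is our convention, no finding.

In step 2 C1-C3 forms. A bond between the two outer carbons of an open row closes a ring. At the saddle point the reacting atoms form a ring of four atoms: C1, C6, C9 and C3. How close have the two outer carbons come there? The optimised geometry shows C1-C3 measuring 2.31 Å at the saddle point of step 2, with a bond order of 0.47 for C1-C3. The three bonds of the open backbone all change their drawn order in this step. C6-C1 drops to a single bond, C6-C9 rises to a double bond, and C9-C3 drops to a single bond. Computed for them are a bond order of 1.25 for C6-C1, a bond order of 1.43 for C6-C9 and a bond order of 1.24 for C9-C3.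

The product is `C[C@H]1C(N)=C(O)[C@@H]1N`, with labels `C[C@@H:3]1[C@@H:1](N)[C:6]([OH:4])=[C:9]1N`. It is a ring of four carbons. C3 with its methyl group and C1 with its amino group are the two saturated ring atoms, each drawn as a stereocentre with one hydrogen, and they are bonded to each other. The one double bond of the ring lies between C6, which holds the hydroxyl group, and C9, which holds the other amino group.

From the first structure to the last, by the labels: C6-C9 and C1-C3 are there at the end and were not at the start; C9-C1 was there at the start and is not at the end.

Now to the other part of your question, the heights.

At B3LYP-D3/TZVP in the gas phase, all energies are electronic energies, without zero-point or thermal corrections; a barrier counts from the molecule before its step, optimised on its own. Bond orders and charges are ours, at B3LYP-D3(BJ)/def2-SVP on the RGD1 data set's geometries; the energies, at B3LYP-D3/TZVP, are the set's own; it tied each saddle point to its reaction by a trained classifier and reports no path followed from any of them at a DFT level. The data set lists step 1 in the opposite direction: there the side told here as the reactant is listed as the product, and the barrier told here is counted from the data set's own energies of the saddle point and of that side.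

We have joined these steps, which the data set holds as separate entries: one entry's product is the next entry's reactant, and its energies in the two entries agree within 0.05 kcal/mol. The numbers do not say that a molecule would take this road. The profile in kcal/mol, heights counted from the starting molecule: step 1, a barrier of 21.3 to a saddle point at 21.3, product at -44.6; step 2, a barrier of 46.6 to a saddle point at 2.0, product at -37.0.

On how one such height is made: the product of step 1 lies 44.6 kcal/mol below the starting molecule; step 2's barrier is 46.6 kcal/mol; so its saddle point lies 2.0 kcal/mol above the starting molecule. As for the top of the profile, the highest point of this chain is the saddle point of step 1, 21.3 kcal/mol above the starting molecule. As for the rises, the largest rise from a point of this chain to a later saddle point is 46.6 kcal/mol, from the product of step 1 to the saddle point of step 2. As for the ring compound that closes this road, this chain ends 37.0 kcal/mol below the starting molecule. Setting the two steps side by side, step 2 has the largest barrier, 46.6 kcal/mol, which is also the largest rise to any later saddle point: judged by electronic energy, it is the slowest step of this chain. The slowest step of this chain is not its highest point: step 2 has the largest barrier, and the highest point is the saddle point of step 1.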